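`[n:4]1[c:5]2c(nc[n:1][c:3]2-[c:9]2[cH:2]cc(c[c:7]2[CH3:8])OC)n(C(C2CC2)C2CC2)c(c1C)=O`

Two six-membered rings meet at the bond C3-C9 of `[n:4]1[c:5]2c(nc[n:1][c:3]2-[c:9]2[cH:2]cc(c[c:7]2[CH3:8])OC)n(C(C2CC2)C2CC2)c(c1C)=O`, and each presents both of its edges to the other. Of the four atoms beside the axis, N1 is bare, C5 belongs to a fused ring, C2 bears a hydrogen and C7 bears a methyl group. The atom N4, bonded to C5, stands one position further out and points toward the benzene ring; H2 is the hydrogen on C2, and H8 is one of the hydrogens of the group on C7. The remaining groups lie away from the axis: a methoxy group sits on the benzene ring opposite C9, and the fused pair carries a carbonyl group, a methyl group and, on a ring nitrogen, a carbon bearing two cyclopropyl rings. The single bond C3-C9 is the only link between the two ring systems, and every atom stays bonded as drawn throughout the step. The step is a turn about the bond between two aromatic rings, by way of the flat form. Going through the plane brings C5 past C2 and N1 past C7. Each ring meets its partner along both edges at the same moment, one pair of atoms on either side of the axis. The origin of both energies and geometries is a neural network potential, OrbMol v2. The account follows three points: the first minimum, the transition state and the second minimum. How far do the rings stand from a common plane in the minima? Does the bond C3-C9 alter on the way through? Which of the two edges carries the tighter contact when the rings lie flat? What does the passage cost, and do the two ends differ in energy? The shape comes first, read at the three points. The twist of one ring against the other moves from about 50° through 0° at the transition state to about 50°. The dihedral angle C5-C3-C9-C7 measures 180° at the transition state. At the saddle point C3-C9 measures 1.49 Å; it is 1.48 Å in the first minimum and 1.48 Å in the second minimum. The angle C3-C9-C7 goes from 121° through 122° in the transition structure to 121°. The potential was trained to match ωB97M-V/def2-TZVPD. Two contacts mark the two edges of the passage. At the saddle point, where C5 meets C2, N4···H2 is down to 2.06 Å. On the edge where N1 faces C7, the closest contact at the transition state is N1···H8 at 2.48 Å. The energies follow. Counting starts at the starting form, with gas-phase electronic energy, unless noted. The path crosses a saddle point 5.8 kcal/mol above the start in electronic energy and carries a barrier of 7.0 kcal/mol in free energy at 298 K, low modes after Grimme. The path began from one starting conformer. The end minus the start is 0.1 kcal/mol in electronic energy, too little to call one the lower. In free energy at 298 K the end lies at 0.1 kcal/mol against the start. Only this passage was computed, not the one that brings C5 past C7.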